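`CC(C)(C)O[C:6]1=[C:3](Cl)[C@H:7]2CC[C@@H:4]1[C:9]2=[O:8]`

In this bicyclic ketone, C6 and C3 are joined by the double bond of the ring. C6 carries the tert-butoxy group through its oxygen, and C3 carries the chlorine. Next to them stand the two bridgehead carbons: C4 is bonded to C6, and C7 is bonded to C3. Each bridgehead bears one hydrogen. A two-carbon bridge of methylene groups runs between C4 and C7, and the one-atom bridge is the carbonyl carbon C9 with its oxygen O8. C3 and C6 are each two bonds away from C9. The reaction as drawn is `CC(C)(C)O[C:6]1=[C:3](Cl)[C@H:7]2CC[C@@H:4]1[C:9]2=[O:8]>>CC(C)(C)O[C:6]1=[CH:4]CC[CH:7]=[C:3]1Cl.[C-:9]#[O+:8]`. The step drawn here, read from left to right, is a cheletropic loss of carbon monoxide from a cyclic ketone to a diene.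

Two bonds break, C7-C9 and C4-C9, and both of them end at C9. In the drawn product, C7-C3 rises to a double bond, C6-C4 rises to a double bond, and C3-C6 drops to a single bond. C9 and O8 appear as carbon monoxide, drawn with a triple bond. The tert-butoxy group stays on C6 and the chlorine stays on C3. The ring of the organic product has six members.

The structures give the connectivity and nothing on the energy of the change. For that, the discussion rests on the calculation. The level is B3LYP-D3(BJ)/def2-SVP in the gas phase, the energies are given in electronic energy and a barrier is counted from the minimum at the reactant end of the path, unless something else is named. By bond order is meant the Wiberg bond order in the IAO basis, by charge the IAO charge.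

What lengths and bond orders do C7-C9 and C4-C9 have on the way to the transition state? The point at 24% of the stretch of the path in which the bonds change has an electronic energy at B3LYP-D3(BJ)/def2-SVP in the gas phase of 24.1 kcal/mol above the minimum at the reactant end of the path, with 1.81 Å for C7-C9 (bond order 0.72), 1.86 Å for C4-C9 (0.69). The path runs in one stage.

Where does the transition state lie? The transition state lies at 48% of the stretch of the path in which the bonds change.

Judged by C7-C9 and C4-C9, is that transition state early, central or late? Early or late is judged here by the bond orders: on average the two breaking bonds have come 56% of their way at the transition state (early under 40%, late over 60%), which makes it central; the place on the way, in per cent of the stretch, is a second measure.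

How high is it? The calculation finds a 34.2 kcal/mol barrier at B3LYP-D3(BJ)/def2-SVP in the gas phase, in electronic energy, above the minimum at the reactant end of the path. Beside it stands a 37.4 kcal/mol barrier at ωB97M-V/def2-TZVP//B3LYP-D3(BJ)/def2-SVP in the gas phase, in electronic energy, above the minimum at the reactant end of the path.

What remains of C7-C9 and C4-C9 on the far side of the transition state? The point at 77% of the stretch of the path in which the bonds change has an electronic energy at B3LYP-D3(BJ)/def2-SVP in the gas phase of 26.3 kcal/mol above the minimum at the reactant end of the path, with 2.41 Å for C7-C9 (bond order 0.13), 2.41 Å for C4-C9 (0.13). At 77% of that stretch the path is not yet at its end: the energy there lies 19.4 kcal/mol above the minimum at the product end of the path. The step carries a 6.9 kcal/mol reaction energy at B3LYP-D3(BJ)/def2-SVP in the gas phase, in electronic energy, between the minima at the two ends of the path.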